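I start with what is drawn: `CC(=O)[N-:9]/[N+:2](C)=[N:1]/C.C[C:5](C)=[CH2:7]>>CC(=O)[N:9]1[N:2](C)[N:1](C)[CH2:7][C:5]1(C)C`. N9 carries an acetyl group and a formal negative charge. N2 carries a methyl group and a formal positive charge. N1 carries a methyl group and a double bond to N2. On the alkene, C5 bears two methyl groups and C7 is a bare methylene end. As drawn, from left to right, this step is a 1,3-dipolar cycloaddition of an azimine to an alkene. I commit to the bond list. N1-C7 forms. N9-C5 forms. N1-N2 drops to a single bond. C7-C5 drops to a single bond. The product `CC(=O)N1N(C)N(C)CC1(C)C` holds a five-membered ring.

How high should the climb be? The forecaster reasoned that the weak nitrogen-nitrogen pi bond would make this dipole reactive. It reasoned that the two methyl groups on C5 would raise the alkene's highest occupied orbital. The forecaster expected the acetyl group to lower the nucleophilicity of N9 and raise the barrier. It also expected the meeting of a quaternary carbon with an acylated nitrogen to add to the barrier. And the energy of the step? The forecaster reasoned that two new carbon-nitrogen sigma bonds should outweigh the loss of an alkene pi bond and a weak nitrogen-nitrogen pi bond. It expected the dipole's lost delocalization to offset some of that gain. The forecaster concluded that the step should be clearly exothermic.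

Time for numbers. The level is ωB97M-V/def2-TZVP//B3LYP-D3(BJ)/def2-SVP in the gas phase and the energies are given in electronic energy, unless something else is named; a barrier is counted from the separated molecules. The climb to the saddle point comes to a 15.9 kcal/mol barrier in electronic energy above the separated molecules at ωB97M-V/def2-TZVP//B3LYP-D3(BJ)/def2-SVP in the gas phase. The blind forecast of 13.0 kcal/mol for the barrier in electronic energy above the separated molecules at ωB97M-V/def2-TZVP//B3LYP-D3(BJ)/def2-SVP in the gas phase came out 2.9 kcal/mol too low.

Where does that count start? At the separated molecules. The two partners can also sit together as a complex, and that minimum is a second zero. From the complex, I read a 23.3 kcal/mol barrier in electronic energy above the complex of the two partners at ωB97M-V/def2-TZVP//B3LYP-D3(BJ)/def2-SVP in the gas phase. I check the distance between the two zeros on the geometry's own level. Counted from the complex of the two partners the barrier in electronic energy at B3LYP-D3(BJ)/def2-SVP in the gas phase is 9.4 kcal/mol higher than counted from the separated molecules. One caution: in a basis of this size each partner borrows the other's basis functions once the two are close, which lowers the complex and the transition state by a few kcal/mol against the separated molecules (basis-set superposition).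

Now I change the method. On the geometries optimised at B3LYP-D3(BJ)/def2-SVP, the saddle point's and those of the minima on both sides, the barrier in electronic energy above the separated molecules in the gas phase comes to 8.3 kcal/mol at B3LYP-D3(BJ)/def2-SVP, 14.2 kcal/mol at B3LYP-D3(BJ)/def2-TZVP, 16.4 kcal/mol at M06-2X/def2-TZVP, 12.7 kcal/mol at PBE0-D3(BJ)/def2-TZVP and 15.9 kcal/mol at ωB97M-V/def2-TZVP. I take the shifts one at a time, and the basis alone comes first. In electronic energy in the gas phase, the change from B3LYP-D3(BJ)/def2-SVP to B3LYP-D3(BJ)/def2-TZVP//B3LYP-D3(BJ)/def2-SVP raises the barrier, counted from the separated molecules, by 5.9 kcal/mol. Then I change the functional as well. In electronic energy in the gas phase, the change from B3LYP-D3(BJ)/def2-SVP to M06-2X/def2-TZVP//B3LYP-D3(BJ)/def2-SVP raises the barrier, counted from the separated molecules, by 8.1 kcal/mol. One more functional remains. In electronic energy in the gas phase, the change from B3LYP-D3(BJ)/def2-SVP to PBE0-D3(BJ)/def2-TZVP//B3LYP-D3(BJ)/def2-SVP raises the barrier, counted from the separated molecules, by 4.4 kcal/mol.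

Last come the continuum media. Going from the gas phase to a conductor-like polarizable continuum model of acetonitrile at B3LYP-D3(BJ)/def2-SVP, in electronic energy, raises the barrier, counted from the separated molecules, by 3.2 kcal/mol. I try the second model of that medium. Going from the gas phase to the SMD (solvation model based on density) continuum model of acetonitrile at B3LYP-D3(BJ)/def2-SVP, in electronic energy, raises the barrier, counted from the separated molecules, by 2.9 kcal/mol. I turn to the other medium. Going from the gas phase to a conductor-like polarizable continuum model of toluene at B3LYP-D3(BJ)/def2-SVP, in electronic energy, raises the barrier, counted from the separated molecules, by 1.9 kcal/mol. Its second model remains. Going from the gas phase to the SMD (solvation model based on density) continuum model of toluene at B3LYP-D3(BJ)/def2-SVP, in electronic energy, raises the barrier, counted from the separated molecules, by 1.2 kcal/mol.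

Where does the step lead? The path has a -25.5 kcal/mol reaction energy in electronic energy between the minima at the two ends of the path at B3LYP-D3(BJ)/def2-SVP in the gas phase. It also has a -29.7 kcal/mol reaction energy in electronic energy between the minima at the two ends of the path at ωB97M-V/def2-TZVP//B3LYP-D3(BJ)/def2-SVP in the gas phase. The two sides show a -48.3 kcal/mol reaction energy in electronic energy between the separate, relaxed molecules of the two sides at ωB97M-V/def2-TZVP//B3LYP-D3(BJ)/def2-SVP in the gas phase. The blind forecast of -34.0 kcal/mol for the reaction energy in electronic energy between the separate, relaxed molecules of the two sides at ωB97M-V/def2-TZVP//B3LYP-D3(BJ)/def2-SVP in the gas phase came out 14.3 kcal/mol too high.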